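I start with the drawing. One member is `CC(C)(C)[N:7]=[N+:1]=[N-:9].C[C:5]#[C:4]Br>>CC(C)(C)[n:7]1[n:1][n:9][c:4](Br)[c:5]1C`. The other is `c1ccc(C[N:7]=[N+:1]=[N-:9])cc1.C[C:5]#[C:4]Br>>C[c:5]1[n:7](Cc2ccccc2)[n:1][n:9][c:4]1Br`. Both take the same alkyne, `C[C:5]#[C:4]Br`. Its C5 carries a methyl group and its C4 carries the bromine. The azide is what changes. I read N7, N1 and N9 in a row, with the group on N7. That group is tert-butyl in one member and benzyl in the other. Two bonds form: N7-C5 and N9-C4. The ring closes through N7, N1, N9, C4 and C5, and the product ring has five atoms. I note the place of the change. The group sits directly on N7, an atom that takes a new bond. In the product it stands on the ring atom next to C5, beside the methyl group.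

What would one expect from this? The forecaster thought the two groups would act much alike through their electrons. It reasoned that any shift in the orbital match with the alkyne would be small. The forecaster expected the real difference to lie in the space around N7-C5. It pictured the methyls of tert-butyl as unable to rotate away from the methyl group on C5. It pictured the flat ring of benzyl as free to rotate out of the way. The forecaster reasoned that closing N7-C5 would cost more distortion in the tert-butyl member. The forecaster expected the benzyl member to have the lower barrier, and it guessed a size for the gap as well.

Unless something else is named, barriers are counted from the separated molecules and given in electronic energy, in the gas phase, at ωB97M-V/def2-TZVP//B3LYP-D3(BJ)/def2-SVP. The blind forecast that the benzyl member would have the lower barrier holds: the barrier in electronic energy above the separated molecules at ωB97M-V/def2-TZVP//B3LYP-D3(BJ)/def2-SVP in the gas phase for the benzyl member, 20.5 kcal/mol, is lower than that for the tert-butyl member, 22.8 kcal/mol. As for the size of the gap, the blind forecast of 1.5 kcal/mol for the gap by which the benzyl member would lie below the other, both barriers taken in electronic energy above the separated molecules at ωB97M-V/def2-TZVP//B3LYP-D3(BJ)/def2-SVP in the gas phase, came out 0.8 kcal/mol too small, which counts as a hit.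

The barrier in electronic energy above the separated molecules at ωB97M-V/def2-TZVP//B3LYP-D3(BJ)/def2-SVP in the gas phase of the benzyl member lies 2.3 kcal/mol below that of the tert-butyl member. I keep that difference in mind and turn to the transition states. I put them side by side, one bond at a time. The change sits on N7. The bond I ask about is N7-C5, and then N9-C4. The charges are IAO charges and the bond orders are of Wiberg's kind, in the IAO basis, at B3LYP-D3(BJ)/def2-SVP. Tert-butyl comes up now. At the transition state of the tert-butyl member, N9-C4 and N7-C5 are about equally far along. Now benzyl. At the transition state of the benzyl member, N9-C4 and N7-C5 are about equally far along. Where on the path do they stand? The transition state is early in both members. How evenly do the two forming bonds move? The synchronicity at the transition state of the benzyl member, 1.00, is larger than that at the transition state of the tert-butyl member, 0.93. I check the charges on N7, N9, C5 and C4 next, and the progress of the forming bonds. The two members are about the same in the mean share of their change in bond order that the two forming bonds have made, the charge on N7, the charge on N9, the charge on C5 and the charge on C4, all at the transition state. Where does the step end? I look at the product side. The reaction energy in electronic energy between the separate, relaxed molecules of the two sides at ωB97M-V/def2-TZVP//B3LYP-D3(BJ)/def2-SVP in the gas phase for the benzyl member, -79.8 kcal/mol, is lower than that for the tert-butyl member, -74.9 kcal/mol. One more look at the barriers remains. The barrier in electronic energy above the separated molecules at B3LYP-D3(BJ)/def2-SVP in the gas phase for the tert-butyl member, 17.6 kcal/mol, is higher than that for the benzyl member, 15.2 kcal/mol.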